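The step under discussion is drawn as `c1(ccc(C#N)cc1)S(=O)(N[C@@H]([CH2:1])c1ccccc1)=O.[CH2:5]=[CH:6]C#N>>c1ccc(cc1)[C@H]([CH2:1][CH2:5][CH:6]C#N)NS(=O)(c1ccc(cc1)C#N)=O`. On the left, C1 is a methylene end bearing the unpaired electron of the substrate. It is bonded to a stereocentre that holds a hydrogen, a phenyl ring and the nitrogen of a sulfonamide, whose sulfur carries a benzene ring with a cyano group. In the acrylonitrile, C5 is the unsubstituted methylene end of the double bond, and C6 bears one hydrogen and the cyano group. The change drawn is an attack of a carbon radical on an alkene that carries an acceptor group. One bond forms, C1-C5, and C5-C6 becomes single. In the product as drawn, C6 carries the unpaired electron, next to its cyano group. The drawing gives neither lengths nor energies, and the questions open here concern both. How long is C1-C5 in the transition state? How much has C5-C6 changed there? How high is the barrier, and what is the energy balance of the step?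

The acrylonitrile partner appears in the calculation with a C5-C6 distance of 1.33 Å in the path's first minimum. The optimised structure between the two sides has C1-C5 measuring 2.35 Å in the transition state, beside C5-C6 measuring 1.35 Å at the saddle. For the two bonds drawn single on the right, the computation returns C1-C5 of length 1.53 Å at the path's end and C5-C6 measuring 1.49 Å at the path's end.

Now the energies: the scale is gas-phase electronic energy, from the partners' complex. Behind both energies and geometries stands the neural network potential OrbMol v2. The climb for this addition comes out as a barrier of 6.7 kcal/mol. The balance of the step is a -31.4 kcal/mol reaction energy, from the first minimum to the last. One conformer and arrangement of the partners was followed, and a lower one may exist. The potential imitates ωB97M-V in def2-TZVPD.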